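`O=C1CC[N+:4](=[CH2:9])[N-:5]1.C/[CH:7]=[CH:2]/C>>C[C@H:7]1[CH2:9][N:4]2CCC(=O)[N:5]2[C@@H:2]1C`

`O=C1CC[N+:4](=[CH2:9])[N-:5]1.CO/[CH:2]=[CH:7]/C>>CO[C@H:2]1[N:5]2C(=O)CC[N:4]2[CH2:9][C@@H:7]1C`

As drawn, from left to right, either reaction is a 1,3-dipolar cycloaddition of an azomethine imine to an alkene.

The methyl member and the methoxy member share one azomethine imine, `O=C1CC[N+:4](=[CH2:9])[N-:5]1`. Its five-membered ring holds a carbonyl carbon, two methylene carbons and the adjacent nitrogens N4 and N5. N4 carries the formal positive charge and a double bond to the exocyclic methylene carbon C9; N5 carries the formal negative charge and is bonded to the carbonyl carbon. The alkene of the methyl member is `C/[CH:7]=[CH:2]/C`, and that of the methoxy member is `CO/[CH:2]=[CH:7]/C`. In each alkene the double bond joins C7 and C2, and C7 bears a methyl group. In both reactions two bonds form, C9-C7 and N5-C2, and no bond breaks. C9-N4 drops to a single bond, C7-C2 drops to a single bond, and the formal charges are gone from the product. The one group changed is the substituent on C2: a methyl group in the methyl member, a methoxy group, attached through its oxygen, in the methoxy member. It sits directly on an atom that gains a bond. Each product is a neutral bicycle of two five-membered rings that share a nitrogen-nitrogen bond. The new ring runs through N4, C9, C7, C2 and N5.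

At 1.0 kcal/mol or less a gap counts as too close to call; all barriers here are electronic energies in the gas phase; both members' barriers are counted from the separated molecules; the geometries come from B3LYP-D3(BJ)/def2-SVP for both levels. Where a member can go endo or exo, its exo transition state is the one taken; the endo paths are not compared here. Endo and exo go by the alkene's methyl group here, and not by the group that is varied.

For the methyl member the barrier at B3LYP-D3(BJ)/def2-SVP is 6.9 kcal/mol, for the methoxy member it is 4.5 kcal/mol: the two lie 2.4 kcal/mol apart, and the methoxy member has the lower barrier.

The methyl member's barrier stands at 12.1 kcal/mol and the methoxy member's at 10.1 kcal/mol at ωB97M-V/def2-TZVP: the methoxy member has the lower barrier, by 2.0 kcal/mol.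

Between B3LYP-D3(BJ)/def2-SVP and ωB97M-V/def2-TZVP the two barriers move by +5.2 kcal/mol (the methyl member) and +5.6 kcal/mol (the methoxy member); with its sign, as the methoxy member's barrier less the methyl member's, the gap reads -2.4 kcal/mol and then -2.0 kcal/mol: a move of 0.4 kcal/mol.

Over 105 counted pairs, made of 134 reactions of this class, 5.4 kcal/mol is the median size of a barrier's move and 0.4 kcal/mol that of a gap's; eight of ten gaps move by 0.9 kcal/mol or less; 79 of the pairs have a gap that is called at B3LYP-D3(BJ)/def2-SVP: at ωB97M-V/def2-TZVP the order is kept in 70 of these, turned round in 1 and too close to call in 8; this pair is one of those counted.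

Should a further pair of this class come up, the gap at ωB97M-V/def2-TZVP is estimated as the gap at B3LYP-D3(BJ)/def2-SVP, plus or minus 0.9 kcal/mol in eight cases of ten; against a gap's 0.4 kcal/mol, a barrier's own median move is 5.4 kcal/mol: twice as much or more; what is counted is what the change of level does to a pair's gap, not the error of either level.

Worked on this pair: a move of 0.4 kcal/mol, within the allowance of 0.9 kcal/mol; the methoxy member has the lower barrier at B3LYP-D3(BJ)/def2-SVP and at ωB97M-V/def2-TZVP alike: the order holds.

How often such an estimate holds was counted on some computed cases of the class; for further cases it may hold less often.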